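`C[C@H:2]1[O:5][C@H:9]1CO`

Question: what does replacing the hydroxymethyl group on C9 by a cyano group do to the barrier of this ring opening, and what changes at the transition state?

Both reactants are three-membered rings made of C2, O5 and C9. C2 carries a methyl group and the hydrogen H2. C9 carries the group that varies. The hydroxymethyl member is `C[C@H:2]1[O:5][C@H:9]1CO` and the cyano member is `C[C@H:2]1[O:5][C@H:9]1C#N`. In each, C2-C9 breaks, C2-H2 breaks and C9-H2 forms, and the three reacting atoms make a ring of three at the transition state. The varied group therefore sits directly on an atom that takes up one bond and gives up another.

The forecaster reasoned that H2 would travel with its bonding pair onto C9. It reasoned that C9 should be short of electrons at the transition state while it gives up its bond to C2. A cyano group was expected to pull density away from C9 and make that harder. The hydroxymethyl group was expected to be close to neutral there. From this the forecaster expected the hydroxymethyl member to have the lower barrier, and it guessed a definite gap between the two.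

A word on conventions comes before the energies: unless something else is named, an energy here is an electronic energy at ωB97M-V/def2-TZVP on geometries from B3LYP-D3(BJ)/def2-SVP in the gas phase, and a barrier is counted from the minimum at the reactant end of the path. On the order of the two members, the forecast that the hydroxymethyl member would have the lower barrier holds: the barrier for the hydroxymethyl member, 78.2 kcal/mol, is lower than that for the cyano member, 79.9 kcal/mol. At this level of theory the barrier of the cyano member lies 1.7 kcal/mol above that of the hydroxymethyl member. On the size of the difference, the forecast of 4.0 kcal/mol for the gap by which the hydroxymethyl member would lie below the other came out 2.3 kcal/mol too large.

Now the transition states, for which the charges are IAO charges and the bond orders are of Wiberg's kind, in the IAO basis, at B3LYP-D3(BJ)/def2-SVP. The group stands on C9. C9-H2 is the bond to ask about at the outset, and the calculation gives that the share of its change in bond order that C9-H2 has made at the transition state of the cyano member, 62%, is larger than that at the transition state of the hydroxymethyl member, 55%. For the ring bond at the same carbon, the share of its change in bond order that C2-C9 has made at the transition state of the cyano member, 61%, is larger than that at the transition state of the hydroxymethyl member, 54%. For the bond that H2 leaves, the share of its change in bond order that C2-H2 has made at the transition state of the hydroxymethyl member, 60%, is smaller than that at the transition state of the cyano member, 66%. Within the hydroxymethyl member, C2-H2 and C9-H2 are about equally far along at the transition state of the hydroxymethyl member. As to the place of each saddle point on its path, the transition state of the hydroxymethyl member is central, whereas the transition state of the cyano member is late.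

The charges come next. On the carbon that bears the group, the calculation gives that the charge on C9 at the transition state of the cyano member, -0.03 e, is more negative than that at the transition state of the hydroxymethyl member, 0.02 e. On the carbon that H2 leaves, the charge on C2 at the transition state of the hydroxymethyl member, -0.02 e, is more negative than that at the transition state of the cyano member, 0.05 e. On the migrating hydrogen itself, the charge on H2 at the transition state of the hydroxymethyl member, 0.18 e, and that at the transition state of the cyano member, 0.19 e, are about the same.

At the ends of the two paths, this level gives that the reaction energy in electronic energy between the minima at the two ends of the path at ωB97M-V/def2-TZVP//B3LYP-D3(BJ)/def2-SVP in the gas phase for the hydroxymethyl member, 36.4 kcal/mol, is lower than that for the cyano member, 39.8 kcal/mol.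

What comes with the lower barrier in this pair?

In this pair the lower barrier at ωB97M-V/def2-TZVP goes with the more positive charge on C9 at the transition state.

In this pair the lower barrier goes with the more negative charge on C2 at the transition state.

In this pair the lower barrier goes with the lower reaction energy between the minima at the two ends of the path.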